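What could a forecaster know about this step before any calculation, and what could it not know? It had the drawing, the bonds that change, the level and the medium, and it had no number of any kind. The drawing is this: `C[C:5](C)(/[CH:7]=[CH:8]/c1cccnc1)[O:6][C:3]#[N:4]>>C[C:5](C)=[CH:7][C@H:8](c1cccnc1)[N:4]=[C:3]=[O:6]`. As drawn, from left to right, this step is a [3,3]-sigmatropic rearrangement of an allylic cyanate or thiocyanate to an isocyanate or isothiocyanate.

What does the drawing itself settle? C5 carries two methyl groups and is bonded to O6. O6 is bonded to C3, and C3 is joined to N4 by a triple bond. C7 and C8 share the double bond, and C8 carries the pyridyl ring. N4-C8 forms and O6-C5 breaks, while C7-C8 drops to a single bond, N4-C3 drops to a double bond, and C5-C7 and C3-O6 each rise to a double bond. The reacting atoms form a ring of six atoms at the transition state. The drawing says nothing about the height of the climb, the distances at its top or the place of the transition state along the path.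

For those, there was only reasoning. The forecaster reasoned that the isocyanate group should be more stable than the cyanate ester, and that the trisubstituted alkene of the product should add to the driving force. The forecaster concluded that so strongly exothermic a step should have an early transition state. It expected the tertiary centre at C5 to stabilise positive character as the carbon-oxygen bond stretched, and it expected the substituents to make the step easy. It pictured the breaking bond as already stretched at the transition state, while the forming bond would still be long. The forecaster then guessed a figure for the barrier and a distance for each of the two bonds.

What has to be fixed before any energy can be read? In the calculation, the level is ωB97M-V/def2-TZVP//B3LYP-D3(BJ)/def2-SVP in the gas phase, the energies are given in electronic energy and a barrier is counted from the reactant at its lowest located minimum, unless something else is named. How high is the climb, then? The step costs a 14.4 kcal/mol barrier at ωB97M-V/def2-TZVP//B3LYP-D3(BJ)/def2-SVP in the gas phase, in electronic energy, above the reactant at its lowest located minimum. The blind forecast of 18.0 kcal/mol for the barrier in electronic energy above the reactant at its lowest located minimum at ωB97M-V/def2-TZVP//B3LYP-D3(BJ)/def2-SVP in the gas phase turned out 3.6 kcal/mol too high. The step as a whole comes to a reaction energy of -20.9 kcal/mol at ωB97M-V/def2-TZVP//B3LYP-D3(BJ)/def2-SVP in the gas phase, in electronic energy, between the reactant and the product, each at its lowest located minimum.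

What stands at the top of the climb? The optimised structure has a single imaginary frequency of 156i cm-1. How far apart are the reacting atoms there? The new bond enters with N4-C8 measuring 2.58 Å at the transition state. The forecast of 2.30 Å for N4-C8 turned out 0.28 Å too short. For scale, the product has N4-C8 measuring 1.45 Å at the product end of the path. The other bond starts from O6-C5 measuring 1.52 Å at the reactant end of the path and reaches O6-C5 measuring 2.18 Å at the transition state. The forecast of 2.00 Å for O6-C5 turned out 0.18 Å too short.

Distances leave one question open: where on the path does this structure stand? For that question, the bond orders are of Wiberg's kind, in the IAO basis and the charges are IAO charges, at B3LYP-D3(BJ)/def2-SVP. The structure has N4-C8 with a bond order of 0.13 at the transition state and O6-C5 with a bond order of 0.23. The cyano unit shows C3-O6 with a bond order of 1.53 and N4-C3 with a bond order of 2.38. The carbon chain shows C5-C7 with a bond order of 1.36 and C7-C8 with a bond order of 1.52. Then the charges: the calculation places -0.31 e on O6 at the reactant end of the path beside -0.44 e on O6 at the transition state. With them go -0.33 e on N4 at the reactant end of the path and -0.46 e on N4 at the transition state.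

How much of each change has happened by this point? N4-C8 has made 13% of its change in bond order, and O6-C5 has made 71% of its change in bond order. O6-C5 is further along than N4-C8 at the transition state. What does the motion at the top of the climb contain? Of the stretching of the two forming and breaking bonds in the imaginary mode, O6-C5 makes up 64%. What of the sequence over the whole path? Along the path O6-C5 changes before N4-C8, and the path runs in two stages through a single transition state, with no minimum between them. The two forming and breaking bonds have made 42% of their change in bond order on average at the transition state. The blind forecast that the transition state would be early does not hold: this is a central transition state.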